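How far does the barrier of this step move between two kinds of calculation, and what do I allow for on a next step of its class? Let us begin with the drawing, the reaction `COc1ccc(-[n:6]2[n:8][n:2][c:9](C)[n:1]2)cc1>>COc1ccc([N-:6][N+:1]#[C:9]C)cc1.[N:8]#[N:2]`. As drawn, from left to right, this step is a loss of dinitrogen from a 2-substituted tetrazole to a nitrile imine. In the reactant, an aryl ring sits on N6, and its methoxy group stands para to N6 on that ring. A methyl group sits on C9. The ring of the reactant has five members, four nitrogens and one carbon. Going round it, N6 is bonded to N8 and N1, N8 to N2, N2 to C9, and C9 to N1. Two ring bonds break: C9-N2 and N6-N8. The atoms N8 and N2 leave as dinitrogen, `N#N`, drawn with a triple bond between them. The other product is the open chain `C[C:9]#[N+:1][N-:6]c1ccc(OC)cc1`. What is new in it is the triple bond drawn between C9 and N1, a formal positive charge on N1 and a formal negative charge on N6. The geometries come from B3LYP-D3(BJ)/def2-SVP; the barriers, electronic energies in the gas phase, count from the minimum at the reactant end of the path. Between M06-2X/def2-TZVP and ωB97M-V/def2-TZVP this step's barrier moves by +1.3 kcal/mol: from 46.6 kcal/mol to 47.9 kcal/mol. In its class the 67 steps computed alike have a median move of +1.3 kcal/mol; between +0.8 kcal/mol and +1.4 kcal/mol fall eight of ten moves: this step lies inside that span. Take the barrier at M06-2X/def2-TZVP of a next step computed alike and add the median of its class; the barrier at ωB97M-V/def2-TZVP should lie within 0.5 kcal/mol of that: no fewer than eight of ten counted steps lay within the allowance. Taken as it is, this step's barrier at M06-2X/def2-TZVP misses the one at ωB97M-V/def2-TZVP by 1.3 kcal/mol; once the median is added the distance is 0.0 kcal/mol (the sum: 47.9 kcal/mol): within the allowance. This step belongs to the 67 steps counted.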